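Which bonds have to be made and broken in `C[B:6](C)[CH2:2]/[CH:7]=[CH:4]/c1cccc(C#N)c1>>C[B:6](C)[C@H:4](c1cccc(C#N)c1)[CH:7]=[CH2:2]`? B6-C4 forms and B6-C2 breaks. No other bond appears or vanishes as drawn.

What happens to the carbon chain that links these two contacts? The chain has three carbons, C2, C7 and C4, with C7 in the middle, bonded to both ends on either side of the arrow. C2-C7 rises to a double bond and C7-C4 drops to a single bond. So the double bond changes place, the chain stays whole, and C7 keeps its one hydrogen.

What does B6 carry on each side? It bears two methyl groups, and both stay on it. One further carbon completes its three bonds: C2 on the left of the arrow, C4 on the right.

What becomes of the two ends of the chain? C2 starts as a methylene carbon bonded to boron and ends as a terminal methylene carbon in a double bond. C4 starts as a doubly bonded carbon with one hydrogen and the ring. It ends with four different partners: hydrogen, B6, C7 and the ring. The product is drawn with a defined configuration at that centre.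

And the ring? The six-membered ring carries a cyano group. The ring is bonded to C4 on both sides of the arrow, with the cyano group meta to that attachment. On the left the double bond stands directly on the ring; on the right C4 lies between the ring and the double bond.

How high is the pass for this shift of B6 from C2 to C4?

No structure was relaxed in a solvent: each number there rests on single points at the gas-phase geometries and is set against the gas phase; energies are electronic, at B3LYP-D3(BJ)/def2-SVP, the barrier counted from the minimum at the reactant end of the path; 0.5 kcal/mol or less counts as about the same.

The calculation finds for this shift a barrier of 16.1 kcal/mol in the gas phase.

With the conductor-like model, acetonitrile lowers the barrier by 0.7 kcal/mol; toluene lowers it by 0.4 kcal/mol: the second counts as about the same as in the gas phase.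

With SMD, acetonitrile lowers the barrier by 0.7 kcal/mol; toluene leaves it unchanged to the tenth of a kcal/mol: the second counts as about the same as in the gas phase.

For each solvent the two continuum models, the conductor-like one and SMD, give barriers within 0.5 kcal/mol of each other.

Charges are IAO charges.

The labelled atoms are the boron B6 and the chain carbons C2, C7 and C4: B6-C4 forms, B6-C2 breaks, C2-C7 rises to a double bond and C7-C4 drops to a single bond.

The labelled atoms bear 0.26 e less charge, whatever its sign, at the transition state than at the reactant end of the path.

Take 100 steps computed alike whose labelled atoms bear over 0.10 e less charge, signs aside, at the transition state: acetonitrile in the conductor-like model lowers the barrier in 31 of them, leaves it about the same in 35 and raises it in 34; this step is among the 31 with the lower barrier; in SMD acetonitrile lowers this step's barrier.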